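The question is how high the barrier of this step stands and what each kind of energy makes of it. On the left of the reaction `C1CC[S:6]C1.N#Cc1ccc([CH2:2][Br:3])cc1>>N#Cc1ccc([CH2:2][S+:6]2CCCC2)cc1.[Br-:3]`, C2 is a methylene carbon that bears Br3 and stands on a benzene ring, and that ring has a cyano group para to C2. The other molecule is a sulfide, a saturated ring of five atoms with sulfur as one member. S6 is that sulfur, bonded to two ring carbons. Across the arrow, S6-C2 forms and C2-Br3 breaks. S6 ends with a formal positive charge and Br3 with a formal negative charge. As drawn, from left to right, this step is a bimolecular alkylation of a sulfide by an alkyl halide to a sulfonium salt.

The forecaster pictured S6 attacking C2 from the side opposite Br3. It expected conjugation with the ring to ease the barrier relative to a simple alkyl bromide. The forecaster reasoned that the para cyano group should have a small effect. The forecaster judged the sulfide a good, soft nucleophile and bromide a good leaving group. The forecaster reasoned that a weak sulfur-carbon bond would form at the cost of a stronger carbon-bromine bond. It reasoned that charge separation would cost energy, and it expected the polar continuum to recover a share of that cost. The forecaster concluded that the step should release energy.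

The height of the climb comes next, and what follows is electronic energy at ωB97M-V/def2-TZVP on geometries from B3LYP-D3(BJ)/ma-def2-SVP (with p functions on hydrogen) in a conductor-like polarizable continuum model of acetonitrile wherever nothing else is named, with each barrier counted from the separated molecules; the geometries were optimised in that medium too. The calculation finds a 12.4 kcal/mol barrier in electronic energy above the separated molecules at ωB97M-V/def2-TZVP//B3LYP-D3(BJ)/ma-def2-SVP (with p functions on hydrogen) in a conductor-like polarizable continuum model of acetonitrile. On that height, the blind forecast of 18.0 kcal/mol for the barrier in electronic energy above the separated molecules at ωB97M-V/def2-TZVP//B3LYP-D3(BJ)/ma-def2-SVP (with p functions on hydrogen) in a conductor-like polarizable continuum model of acetonitrile came out 5.6 kcal/mol too high.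

Zero-point energy is the energy that a molecule keeps in its vibrations even at absolute zero. With that term included, the saddle point stands at a 12.7 kcal/mol barrier in electronic energy with zero-point energy above the separated molecules at ωB97M-V/def2-TZVP//B3LYP-D3(BJ)/ma-def2-SVP (with p functions on hydrogen) in a conductor-like polarizable continuum model of acetonitrile. Enthalpy comes next, with a 12.9 kcal/mol barrier in enthalpy above the separated molecules at ωB97M-V/def2-TZVP//B3LYP-D3(BJ)/ma-def2-SVP (with p functions on hydrogen) in a conductor-like polarizable continuum model of acetonitrile. The harmonic treatment of free energy yields a 24.4 kcal/mol barrier in free energy (harmonic, 1 atm) above the separated molecules at ωB97M-V/def2-TZVP//B3LYP-D3(BJ)/ma-def2-SVP (with p functions on hydrogen) in a conductor-like polarizable continuum model of acetonitrile. The treatment of low modes is the next choice, and it yields a 25.5 kcal/mol barrier in free energy (low modes after Grimme, 1 atm) above the separated molecules at ωB97M-V/def2-TZVP//B3LYP-D3(BJ)/ma-def2-SVP (with p functions on hydrogen) in a conductor-like polarizable continuum model of acetonitrile. The standard state is the remaining choice, and the harmonic treatment there comes to a 22.6 kcal/mol barrier in free energy (harmonic, 1 M) above the separated molecules at ωB97M-V/def2-TZVP//B3LYP-D3(BJ)/ma-def2-SVP (with p functions on hydrogen) in a conductor-like polarizable continuum model of acetonitrile. With low modes treated as before, the same standard state gives a 23.6 kcal/mol barrier in free energy (low modes after Grimme, 1 M) above the separated molecules at ωB97M-V/def2-TZVP//B3LYP-D3(BJ)/ma-def2-SVP (with p functions on hydrogen) in a conductor-like polarizable continuum model of acetonitrile.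

The step leads on to its products. The step has a reaction energy of -9.2 kcal/mol in electronic energy between the minima at the two ends of the path at ωB97M-V/def2-TZVP//B3LYP-D3(BJ)/ma-def2-SVP (with p functions on hydrogen) in a conductor-like polarizable continuum model of acetonitrile. The step also shows a reaction energy of -9.1 kcal/mol in electronic energy between the minima at the two ends of the path at B3LYP-D3(BJ)/ma-def2-SVP (with p functions on hydrogen) in a conductor-like polarizable continuum model of acetonitrile. The balance comes to a reaction energy of -6.9 kcal/mol in electronic energy between the separate, relaxed molecules of the two sides at ωB97M-V/def2-TZVP//B3LYP-D3(BJ)/ma-def2-SVP (with p functions on hydrogen) in a conductor-like polarizable continuum model of acetonitrile. The blind forecast of -4.0 kcal/mol for the reaction energy in electronic energy between the separate, relaxed molecules of the two sides at ωB97M-V/def2-TZVP//B3LYP-D3(BJ)/ma-def2-SVP (with p functions on hydrogen) in a conductor-like polarizable continuum model of acetonitrile came out 2.9 kcal/mol too high.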